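The dimethoxymethyl member: `COC(OC)[SiH2:1][CH2:8]/[CH:5]=[CH:9]/C>>COC(OC)[SiH2:1][C@@H:9](C)[CH:5]=[CH2:8]`. The 4-nitrophenyl member: `C/[CH:9]=[CH:5]/[CH2:8][SiH2:1]c1ccc([N+](=O)[O-])cc1>>C[C@H:9]([CH:5]=[CH2:8])[SiH2:1]c1ccc([N+](=O)[O-])cc1`. Each of the two reactions drawn here, read from left to right, is a 1,3-silyl shift of an allylsilane.

What stays the same in both is the working end of the molecule. Silicon, Si1, carries two hydrogens and a four-carbon butenyl chain, attached through the methylene carbon C8. From C8 the chain runs to C5, C5 is double-bonded to C9, and C9 carries a methyl group. In each reaction the Si1-C9 bond forms and the Si1-C8 bond breaks. C8-C5 rises to a double bond, and C5-C9 drops to a single bond. The one group that is changed sits directly on Si1, the atom where a bond forms and a bond breaks. In the dimethoxymethyl member, Si1 holds a carbon bearing one hydrogen and two methoxy groups. In the 4-nitrophenyl member, Si1 holds a benzene ring, with a nitro group on the ring carbon opposite silicon. Each group stays on Si1 from start to finish. In each product, Si1 is attached to C9, which also bears the methyl group and one hydrogen and is a stereocentre as drawn. C5 and C8 make up a terminal vinyl group on C9.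

Which barrier is the lower is said only for gaps over 1.0 kcal/mol; the energies at both levels rest on the geometries optimised at B3LYP-D3(BJ)/def2-SVP; for either member a barrier is the height above the reactant at its lowest located minimum; the barriers are given in electronic energy, in the gas phase. At B3LYP-D3(BJ)/def2-SVP one finds a barrier of 53.4 kcal/mol for the dimethoxymethyl member and of 48.8 kcal/mol for the 4-nitrophenyl member, a gap of 4.6 kcal/mol with the 4-nitrophenyl member as the lower. The dimethoxymethyl member's barrier stands at 51.7 kcal/mol and the 4-nitrophenyl member's at 47.5 kcal/mol at B3LYP-D3(BJ)/def2-TZVP; between the two lies a gap of 4.2 kcal/mol, the 4-nitrophenyl member being the lower. The barriers move by -1.7 kcal/mol for the dimethoxymethyl member and by -1.3 kcal/mol for the 4-nitrophenyl member between B3LYP-D3(BJ)/def2-SVP and B3LYP-D3(BJ)/def2-TZVP: the gap (the 4-nitrophenyl member's barrier less the dimethoxymethyl member's) goes from -4.6 kcal/mol to -4.2 kcal/mol and so moves by 0.4 kcal/mol. Over 245 counted pairs, made of 186 reactions of this class, barriers move by 1.3 kcal/mol in the median, gaps by 0.1 kcal/mol, each taken without its sign; in eight of ten pairs the gap moves by 0.4 kcal/mol at most; 158 of the pairs have a gap that is called at B3LYP-D3(BJ)/def2-SVP: at B3LYP-D3(BJ)/def2-TZVP the order is kept in 149 of these, turned round in none and too close to call in 9; this pair is among those counted. As for a further pair of this class, the estimate of the gap at B3LYP-D3(BJ)/def2-TZVP is the gap at B3LYP-D3(BJ)/def2-SVP, to within 0.4 kcal/mol in eight cases of ten; a barrier by itself moves by 1.3 kcal/mol in the median, at least twice as far as a gap (0.1 kcal/mol); the 0.4 kcal/mol comes from the spread of the gaps' moves and says nothing of the error of either level. Worked on this pair: a move of 0.4 kcal/mol, within the allowance of 0.4 kcal/mol; the order of the two holds, with the 4-nitrophenyl member the lower at B3LYP-D3(BJ)/def2-SVP as at B3LYP-D3(BJ)/def2-TZVP.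

How often such an estimate holds was counted on some computed cases of the class; for further cases it may hold less often.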